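What are the barrier of the step below, the lengths of its two forming bonds at the transition state, and the place of that transition state on the path?

The forecaster could see the structures, the bonds that change, the level and the medium; it could see no number of the calculation. The step is drawn as `F[C:2](COC/[CH:4]=[CH:6]/[CH:3]=[CH2:7])=[CH2:1]>>F[C@@:2]12COC[C@@H:4]1[CH:6]=[CH:3][CH2:7][CH2:1]2`. As drawn, from left to right, this step is an intramolecular Diels-Alder reaction.

The structures can be read as follows. Four carbons, C4, C6, C3 and C7, run in a chain, with double bonds drawn at C4-C6 and C3-C7. C2 carries the fluorine and is joined to C1 by a double bond. A chain of a methylene, an oxygen and a methylene links C2 to C4. The new bonds are C7-C1 and C4-C2. C3-C6 gains double-bond character, while C7-C3, C6-C4 and C1-C2 each drop to a single bond. The product as drawn is a six-membered carbon ring fused to a five-membered ring that holds the oxygen.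

The forecaster reasoned that the alkene carried no strong electron-withdrawing activator. It thought the fluorine on C2 a weak perturbation that would do little for the barrier. The forecaster judged that the tether would help the closure, and that the flexible ether link should cost little. The forecaster concluded that the barrier would be that of an unactivated ring closure.

For the geometry, the forecaster reasoned that C4-C2 was the more polarized contact. It argued that the fluorine should stabilize positive character at C2 and that this bond should be the longer one. It expected the shorter bond to be C7-C1 because that bond would join two terminal methylene carbons. The forecaster assumed that both partial bonds would stay distant from their final lengths. It concluded that the transition state should be central, midway between reactant and product.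

Now to the calculation, beginning with the energy. Here energies are given in electronic energy at ωB97M-V/def2-TZVP//B3LYP-D3(BJ)/def2-SVP in the gas phase and a barrier is counted from the reactant at its lowest located minimum, unless something else is named. The climb from the open chain to the saddle point comes out as a barrier of 25.2 kcal/mol in electronic energy above the reactant at its lowest located minimum at ωB97M-V/def2-TZVP//B3LYP-D3(BJ)/def2-SVP in the gas phase. The blind forecast of 26.0 kcal/mol for the barrier in electronic energy above the reactant at its lowest located minimum at ωB97M-V/def2-TZVP//B3LYP-D3(BJ)/def2-SVP in the gas phase was 0.8 kcal/mol too high, which counts as a hit. The overall balance of the step is a -41.8 kcal/mol reaction energy in electronic energy between the reactant and the product, each at its lowest located minimum at ωB97M-V/def2-TZVP//B3LYP-D3(BJ)/def2-SVP in the gas phase.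

The geometry comes next. The saddle point found has a cis ring fusion. Its optimised structure has C7-C1 measuring 2.20 Å at the transition state. The forecast of 2.18 Å for C7-C1 was 0.02 Å too short, which counts as a hit. The other new contact appears in the same structure, with C4-C2 measuring 2.30 Å. The forecast of 2.38 Å for C4-C2 was 0.08 Å too long, which counts as a hit. For comparison, the product end of the path has C7-C1 measuring 1.53 Å at the product end of the path and C4-C2 measuring 1.54 Å.

The remaining question is how far the bonding has changed at the saddle point. For this, the bond orders are of Wiberg's kind, in the IAO basis and the charges are IAO charges, at B3LYP-D3(BJ)/def2-SVP. The two new contacts show a C7-C1 bond order of 0.39 at the transition state and a C4-C2 bond order of 0.28. The ring being built shows a C3-C6 bond order of 1.37. The bonds drawn double in the reactant stand at a C7-C3 bond order of 1.50, a C6-C4 bond order of 1.52 and a C1-C2 bond order of 1.49. In terms of progress, C7-C1 has covered 38% of the way to its product bond order, and C4-C2 has covered 29% of the way to its product bond order. The two forming bonds have made 34% of their change in bond order on average. The path runs in one stage. As for the place of the saddle point on that path, the blind forecast that the transition state would be central does not hold: the transition state is early.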